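`O=[c:9]1[o:7][c:2](-c2ccccc2)[n:4][n:5]1-c1ccc(Br)cc1`

A phenyl group sits on C2, a para-bromophenyl group sits on N5, and C9 carries a carbonyl oxygen outside the ring: you can read all of that off this reaction, `O=[c:9]1[o:7][c:2](-c2ccccc2)[n:4][n:5]1-c1ccc(Br)cc1>>O=[C:9]=[O:7].Brc1ccc([N-:5][N+:4]#[C:2]c2ccccc2)cc1`. As drawn, from left to right, this step is a loss of carbon dioxide from a 1,3,4-oxadiazol-2(3H)-one to a nitrile imine.

What is the reactant, then? It is one neutral molecule built around a five-membered ring, and you walk round that ring as C9, O7, C2, N4, N5 and back to C9. O7 links C9 to C2. N4 and N5 are two adjacent ring nitrogens. C2 and N4 share the carbon-nitrogen double bond of the ring as you draw it out, and C9 stands between O7 and N5. None of the ring atoms bears a hydrogen.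

Which bonds have to change? Two bonds break, C2-O7 and N5-C9. Cut both of them and the ring falls into two pieces: C9 with O7 and its carbonyl oxygen on one side, and the chain of C2, N4 and N5 on the other. One molecule on the left therefore gives two on the right, and the two benzene rings and the bromine appear unchanged on both sides.

What is new on the right? C9-O7 rises to a double bond, and C9 now bears two oxygens, each by a double bond, as carbon dioxide. In the other product C2-N4 is drawn as a triple bond, N4 bears a formal positive charge, and N5 bears a formal negative charge beside its para-bromophenyl group.

Both barriers are electronic energies in the gas phase, counted from the reactant at its lowest located minimum, on geometries from B3LYP-D3(BJ)/def2-SVP. The barrier of this step: 53.2 kcal/mol at B3LYP/def2-SVP; 53.3 kcal/mol at B3LYP-D3(BJ)/def2-SVP; the move, +0.1 kcal/mol. For that change the class's median is +0.1 kcal/mol over 35 steps computed alike; eight of ten lie between -0.1 kcal/mol and +0.2 kcal/mol; this step lies inside that span. Between B3LYP/def2-SVP and B3LYP-D3(BJ)/def2-SVP the class's median move is small, +0.1 kcal/mol: on a next step of this class computed alike it is the allowance that counts: 0.2 kcal/mol around the barrier at B3LYP/def2-SVP with the median added, as in eight of ten or more of these steps. Tried on this step: 53.3 kcal/mol expected, 53.3 kcal/mol found at B3LYP-D3(BJ)/def2-SVP: off by 0.0 kcal/mol, inside the allowance.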